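What actually changes when this ketene meets cyclobutene, and what can be said about the barrier?

Let us start from the drawing: `C[C:8](Cl)=[C:5]=O.C1C[CH:2]=[CH:6]1>>C[C@:8]1(Cl)[C:5](=O)[C@@H:6]2CC[C@H:2]12`.

As drawn, from left to right, this step is a [2+2] cycloaddition of a ketene with an alkene to a cyclobutanone.

Take the reacting atoms in turn. C8 bears a methyl group and a chlorine atom and is double-bonded to C5. C5 is the central carbon of the ketene, double-bonded to oxygen as well. C6 and C2 are the two alkene carbons of cyclobutene; each carries one hydrogen and one ring methylene group, and the two methylene groups are bonded to each other. The new bond C8-C2 forms at the chlorine-bearing carbon, and the new bond C5-C6 forms at the central ketene carbon. C8-C5 drops to a single bond, and C6-C2 drops to a single bond. The product holds two four-membered rings sharing one edge, with stereocentres drawn at C8, C6 and C2.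

Nothing was optimised in a solvent model: the gas-phase geometries are kept, and the energy in such a model is computed on them as they are; the barriers told here are electronic energies, all at B3LYP-D3(BJ)/def2-SVP; each barrier stands above the separated molecules.

The barrier of this step is 7.1 kcal/mol in the gas phase, 4.6 kcal/mol in a conductor-like polarizable continuum model of acetonitrile, and the shift is -2.5 kcal/mol.

Among the steps counted for the class, 72 in all, the median shift of the barrier is -3.5 kcal/mol; eight of ten lie between -5.8 kcal/mol and -1.8 kcal/mol; this step belongs to those counted and lies within that span.

If a further step of this class is in question, take 3.5 kcal/mol off the value in the gas phase, and the result estimates that step's barrier in the conductor-like model of acetonitrile, the margin being 2.3 kcal/mol, the farthest that the span runs from its median; no error of a continuum model is in that margin, only the spread of the shift; more than half of the median shift is margin here (2.3 kcal/mol of 3.5 kcal/mol): the direction carries to a further step, the size much less so.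

This step's barrier by the rule is 7.1 kcal/mol less 3.5 kcal/mol, which is 3.6 kcal/mol; the barrier computed in the conductor-like model of acetonitrile is 4.6 kcal/mol; the two lie 1.0 kcal/mol apart, inside the margin; the barrier in the gas phase, left as it is, lies 2.5 kcal/mol from the value computed in the conductor-like model of acetonitrile.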